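Which bonds are made and broken in `C#[C:3][N:5](C)[C:6](C)=[O:1]>>C#[C:3][O:1]/[C:6](C)=[N:5]/C`, and what do C3-O1 and N5-C3 have to do with it?

In this step a carbon-oxygen bond forms, a carbon-nitrogen bond breaks, a carbon-nitrogen single bond becomes a double bond and a carbon-oxygen double bond becomes a single bond; the steps of its class, steps that start from one molecule, taken from two public data sets and computed anew, all share this pattern of bonds between the same elements. Membership goes by the changing bonds and by which of them share an atom, not by what else the molecule bears; the largest member has 10 non-hydrogen atoms.

Let us read the reactant atom by atom. It is an amide with an ethynyl group on its nitrogen. N5 carries three single bonds: one to C3, the inner carbon of the ethynyl group, one to a methyl group, and one to the carbonyl carbon C6. C3 is triply bonded to the other carbon of the ethynyl group, an unlabelled carbon that bears a hydrogen. C6 bears a methyl group of its own and holds O1 by a double bond. O1, the carbonyl oxygen, has no other partner.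

Now for the changes. C3-O1 is the new bond, made between the carbonyl oxygen and the inner carbon of the ethynyl group. N5-C3 breaks. N5-C6 rises to a double bond, and C6-O1 drops to a single bond. At the saddle point the reacting atoms C3, N5, C6 and O1 form a ring of four atoms. In the product, O1 bears the ethynyl group and C6 by single bonds, and N5 bears its methyl group and a double bond to C6.

One level throughout, B3LYP-D3(BJ)/def2-SVP, geometries and harmonic frequencies included; 298.15 K, an ideal gas at 1 atm; in this class one molecule passes through the saddle point; each barrier is taken from the minimum at the reactant end of the path. Three terms lead from the electronic barrier to the free energy of activation: zero-point energy, thermal enthalpy, and minus the temperature times the entropy, each as a change. -1.9 kcal/mol: that is the correction of this step, whose barrier is 59.4 kcal/mol in electronic energy and 57.5 kcal/mol in free energy. Over 111 counted steps of the class: a median correction of -2.3 kcal/mol, -3.1 kcal/mol to -1.1 kcal/mol for four in five; this step's correction lies inside that range. The rule to carry over: electronic barrier less 2.3 kcal/mol gives the barrier in free energy, within 1.2 kcal/mol for at least four in five counted steps. On this step the rule predicts 57.1 kcal/mol, the calculation finds 57.5 kcal/mol, 0.4 kcal/mol away, inside the margin.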